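A: Here is the step as drawn: `C[N+:6](C)([O-:2])[CH2:7][CH2:5]C(F)(F)F>>C[N:6](C)[OH:2].FC(F)(F)[CH:5]=[CH2:7]`. N6 carries two methyl groups, O2 and the methylene carbon C7, and it bears the formal plus charge. O2 bears the formal minus charge and has N6 as its one neighbour.

B: And what stands next to C7?

A: C5, the other carbon of the chain. It carries the trifluoromethyl group and two hydrogens, and one of those hydrogens is named H5.

B: Which bonds differ between the left side and the right side?

A: On the right, the former H5 is bonded to O2, and N6 and C7 stand in separate molecules. H5-O2 forms. H5-C5 breaks. C7-N6 breaks.

B: That takes one bond away from each of C5 and C7. What becomes of the bond between them?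

A: C5-C7 rises to a double bond. The drawn product `[CH2:7]=[CH:5]C(F)(F)F` keeps the trifluoromethyl group on C5 and has a methylene end at C7.

B: And what is left of the charged end of the reactant?

A: In `C[N:6](C)[OH:2]`, N6 is neutral, keeps both methyl groups and has a single bond to O2. O2 is neutral too and carries the former H5. The formal charges of the reactant are gone from the right side.

B: Does the oxygen need a partner to get its hydrogen?

A: The reaction as drawn has one reactant. O2 is joined to the former H5 through N6, C7 and C5, all within that one molecule. One molecule goes in and two come out.

B: So the oxygen that bears the minus charge takes H5 from C5 while N6 parts from C7, all in the same step?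

A: That is the step as written, with one transition state between the reactant and the two products.

B: How high is that saddle point?

A: No structure was relaxed in a solvent: each number there rests on single points at the gas-phase geometries and is set against the gas phase; energies are electronic, at B3LYP-D3(BJ)/def2-SVP, the barrier counted from the minimum at the reactant end of the path; 0.5 kcal/mol or less counts as about the same.

B: The calculation gives the step a barrier of 14.4 kcal/mol in the gas phase.

A: Acetonitrile raises the barrier by 3.5 kcal/mol in the conductor-like model and raises it by 2.1 kcal/mol in SMD.

B: Toluene raises the barrier by 1.9 kcal/mol in the conductor-like model and raises it by 0.8 kcal/mol in SMD.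

A: In the conductor-like model the barrier comes out 1.6 kcal/mol higher in acetonitrile than in toluene.

B: By charge is meant the IAO charge.

A: The named atoms as drawn are the nitrogen N6, the oxygen O2, the methylene carbon C7, the chain carbon C5 and the hydrogen H5; H5-O2 forms, H5-C5 breaks, C7-N6 breaks and C5-C7 rises to a double bond.

B: At the transition state the named atoms bear 0.14 e less charge, signs aside, than at the reactant end of the path.

A: Take the 7,221 steps computed alike whose named atoms bear over 0.10 e less charge, signs aside, at the transition state: in every 100 of them acetonitrile in the conductor-like model lowers the barrier in 31, leaves it about the same in 37 and raises it in 32; this step is among the 32 with the higher barrier; in SMD acetonitrile raises this step's barrier.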